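`C[C@@H:7]1[C:6](=O)[O:4][CH2:3][CH:5]=[C:1]1C(F)(F)F`

A methyl group sits on C7 and a trifluoromethyl group on its ring neighbour C1, which is doubly bonded to C5. The other neighbour of C7 is C6, the carbonyl carbon of an ester group whose ring oxygen O4 is bound to the methylene carbon C3, and C3 in turn is bound to C5. The reaction as drawn is `C[C@@H:7]1[C:6](=O)[O:4][CH2:3][CH:5]=[C:1]1C(F)(F)F>>C/[CH:7]=[C:1](/C(F)(F)F)[CH:5]=[CH2:3].O=[C:6]=[O:4]`.

The reactant `C[C@@H:7]1[C:6](=O)[O:4][CH2:3][CH:5]=[C:1]1C(F)(F)F` is a six-membered ring, and two of its bonds break: C7-C6 and C3-O4. C7-C1 rises to a double bond, as does C5-C3, while C1-C5 drops to a single bond. O4-C6 rises to a double bond, and the ring gives the diene `C=C/C(=C\C)C(F)(F)F` and carbon dioxide, `O=C=O`. The step drawn here, read from left to right, is a retro-hetero-Diels-Alder loss of carbon dioxide from a 3,6-dihydro-2-pyranone to a diene.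

The saddle point and the minima on both sides were optimised at B3LYP-D3(BJ)/def2-SVP. Two further levels enter as single points: B3LYP-D3(BJ)/6-31G(d), then ωB97X-D/def2-TZVP. How high does the saddle point stand above the reactant at each of these levels, and how far apart do the figures lie? What reaction energy belongs to each?

Energies are given in electronic energy at B3LYP-D3(BJ)/def2-SVP in the gas phase, unless something else is named, and a barrier is counted from the reactant at its lowest located minimum. The reactant faces a barrier of 47.8 kcal/mol in electronic energy above the reactant at its lowest located minimum at B3LYP-D3(BJ)/def2-SVP in the gas phase. The first single point gives a barrier of 46.6 kcal/mol in electronic energy above the reactant at its lowest located minimum at B3LYP-D3(BJ)/6-31G(d)//B3LYP-D3(BJ)/def2-SVP in the gas phase. The second arrives at a barrier of 52.8 kcal/mol in electronic energy above the reactant at its lowest located minimum at ωB97X-D/def2-TZVP//B3LYP-D3(BJ)/def2-SVP in the gas phase.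

Now the balance between the two sides of the step. The optimisation itself leads to a 1.7 kcal/mol reaction energy in electronic energy between the separate, relaxed molecules of the two sides at B3LYP-D3(BJ)/def2-SVP in the gas phase. The first single point yields a 2.7 kcal/mol reaction energy in electronic energy between the separate, relaxed molecules of the two sides at B3LYP-D3(BJ)/6-31G(d)//B3LYP-D3(BJ)/def2-SVP in the gas phase. The second yields a -0.8 kcal/mol reaction energy in electronic energy between the separate, relaxed molecules of the two sides at ωB97X-D/def2-TZVP//B3LYP-D3(BJ)/def2-SVP in the gas phase.

There remain the shifts in the barrier, each taken against the level at which the geometries were optimised, and in the same order as before. For the first single point, going from B3LYP-D3(BJ)/def2-SVP to B3LYP-D3(BJ)/6-31G(d)//B3LYP-D3(BJ)/def2-SVP, in electronic energy in the gas phase, lowers the barrier, counted from the reactant at its lowest located minimum, by 1.2 kcal/mol. For the second, going from B3LYP-D3(BJ)/def2-SVP to ωB97X-D/def2-TZVP//B3LYP-D3(BJ)/def2-SVP, in electronic energy in the gas phase, raises the barrier, counted from the reactant at its lowest located minimum, by 5.0 kcal/mol.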